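Which bonds have to be made and broken in `C[S@@:1]([CH2:6][CH3:5])=[N:9]C(=O)c1ccc(C(F)(F)F)cc1>>[CH2:5]=[CH2:6].C[S:1][NH:9]C(=O)c1ccc(C(F)(F)F)cc1`? You make H5-N9, and you break H5-C5 and C6-S1. The step drawn here, read from left to right, is a syn elimination of a sulfilimine over five centres, the nitrogen taking the beta hydrogen, giving an alkene and a sulfenamide. What do you have on the left? A single molecule, with no formal charge drawn anywhere on it. Look at its sulfur, S1: it is the stereocentre of the drawing, and it bears a methyl group beside the ethyl group that takes part in the step. That ethyl group is attached to S1 through C6; C5 is its terminal carbon, and H5 is one of the three hydrogens there. Which hydrogen is the beta one? H5, on C5, the carbon once removed from S1. Now trace the chain of five centres: N9, S1, C6, C5, H5. As drawn, the sulfur-nitrogen bond at one end of that chain is double, and N9 bears an acyl group, a benzoyl unit with a trifluoromethyl group para to its carbonyl. What do you have on the right? Two molecules. One is ethene, made of C5 and C6 and their remaining hydrogens: C5-C6 rises to a double bond. The other is the sulfenamide, in which the sulfur-nitrogen bond is drawn single and N9 now holds the former H5. And the stereocentre? S1 on the right is bonded to two atoms and carries no stereo mark. In this class one molecule becomes two; the geometries, the harmonic frequencies and the energies all come from one level, B3LYP-D3(BJ)/def2-SVP in the gas phase; for both reaction energies the reactant side's energy is taken off the product side's: a difference between the separate, relaxed molecules of the two sides; 298.15 K, every species an ideal gas at 1 atm. This step's reaction energy: 4.4 kcal/mol in electronic energy, -9.6 kcal/mol in free energy; the correction is -14.0 kcal/mol. -12.2 kcal/mol is the entropy term by itself: splitting one molecule into two trades vibration for translation and rotation; the remaining -1.8 kcal/mol of the correction comes from zero-point energy and thermal enthalpy. Class aside, over 8,144 computed steps in which one molecule becomes two, none larger than 24 non-hydrogen atoms, the corrections centre on a median of -15.1 kcal/mol, with four in five between -17.1 kcal/mol and -13.3 kcal/mol; without a class to go by, the estimate is the electronic reaction energy less 15.1 kcal/mol, give or take 2.0 kcal/mol. The margin is too narrow for some kinds of splitting, though, which take off about 18 kcal/mol. Within the class, over 39 counted steps, the correction has its median at -14.2 kcal/mol; -15.4 kcal/mol to -13.5 kcal/mol holds four of five; this step lies inside that range. For a further step of the class: take 14.2 kcal/mol off its electronic reaction energy to obtain the one in free energy; margin 1.2 kcal/mol (how far that range reaches from its median); the two margins come from how far the corrections scatter; the error of the level itself is in neither. This step by the coarser rule: -10.7 kcal/mol, against -9.6 kcal/mol from the calculation, a gap of 1.1 kcal/mol, inside that rule's margin of 2.0 kcal/mol. The class's rule, worked likewise: 4.4 kcal/mol less 14.2 kcal/mol gives -9.8 kcal/mol, 0.2 kcal/mol from the computed -9.6 kcal/mol, inside the class's margin of 1.2 kcal/mol; on this step the class's rule is the closer of the two.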